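The forecaster reasoned from what a drawing offers: the two structures, the bonds that change, the level and the medium. To the forecaster no number of the calculation was available, neither an energy, a length nor a charge.

The step as drawn is `Brc1ccc([CH2:1][OH:6])cc1.COC[C:8](C)=[O:7]>>Brc1ccc([CH:1]=[O:6])cc1.COC[C@@H:8](C)[OH:7]`. The step drawn here, read from left to right, is an uncatalysed transfer of two hydrogens from an alcohol to a carbonyl group. Partner A is `[OH:6][CH2:1]c1ccc(Br)cc1`, which bears C1, H1, H6 and O6, and partner B is `COC[C:8](C)=[O:7]`, which bears O7 and C8.

Read the way a chemist reads a scheme, partner A is a benzylic alcohol with a bromine para to the side chain, and C1 carries H1 and the hydroxyl group made of O6 and H6. Partner B is a ketone: C8 carries the carbonyl oxygen O7, a methyl group and a methoxymethyl group. H1 has to travel from C1 to C8, and H6 has to travel from O6 to O7. H1-C8 and H6-O7 form; H1-C1 and O6-H6 break. C1-O6 rises to a double bond, which gives the aldehyde. C8-O7 drops to a single bond, which gives the secondary alcohol.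

The forecaster pictured H1 leaving as a hydride and H6 leaving as a proton in one event. It argued that no metal or acid would be there to hold the two oxygens in place. It judged that the para-bromophenyl ring should give C1 only slight help. It reasoned that the methoxymethyl arm should make C8 somewhat more eager for the hydride. The exchange of partners for products was thought to be close to neutral in energy. The forecaster argued that pulling two molecules into one tight ring should add an entropic penalty. It inferred a figure for the free-energy barrier from these costs. The forecaster reasoned that proton motion between the oxygens would run ahead of the hydride motion. It expected O6-H6 to be stretched only moderately and H1-C8 to be still long. The forecaster concluded that near neutrality in energy and a balanced ring should put the transition state at the centre of the path.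

Now the calculation. Here the level is B3LYP-D3(BJ)/def2-TZVP//B3LYP-D3(BJ)/def2-SVP in the gas phase, energies are told in free energy (harmonic, 1 M) and a barrier is measured from the separated molecules, save where something else is named. First comes the work of bending each molecule into its saddle-point shape. The electronic distortion energy of partner B at B3LYP-D3(BJ)/def2-SVP in the gas phase, 16.1 kcal/mol, is smaller than that of partner A, 46.7 kcal/mol. The 46.7 kcal/mol of electronic energy to distort partner A, the 16.1 kcal/mol of electronic energy to distort partner B and the electronic interaction energy of -48.1 kcal/mol between them add up to the barrier of 14.7 kcal/mol in electronic energy above the separated molecules at B3LYP-D3(BJ)/def2-SVP in the gas phase. The surrounding medium is the next thing to try. At B3LYP-D3(BJ)/def2-SVP, in electronic energy, the SMD (solvation model based on density) continuum model of toluene in place of the gas phase raises the barrier, counted from the separated molecules, by 2.0 kcal/mol. At B3LYP-D3(BJ)/def2-SVP, in electronic energy, the SMD (solvation model based on density) continuum model of acetonitrile in place of the gas phase raises the barrier, counted from the separated molecules, by 2.8 kcal/mol. Across the whole exchange the calculation has a -1.1 kcal/mol reaction energy in free energy (harmonic, 1 M) between the separate, relaxed molecules of the two sides at B3LYP-D3(BJ)/def2-TZVP//B3LYP-D3(BJ)/def2-SVP in the gas phase. Now the climb in free energy, method by method. With the saddle point and the minima on both sides kept as optimised at B3LYP-D3(BJ)/def2-SVP, the barrier in free energy (harmonic, 1 M) above the separated molecules in the gas phase comes to 24.2 kcal/mol at B3LYP-D3(BJ)/def2-SVP, 33.4 kcal/mol at M06-2X/def2-TZVP, 34.3 kcal/mol at ωB97M-V/def2-TZVP, 33.3 kcal/mol at ωB97X-D/def2-TZVP and 30.1 kcal/mol at B3LYP-D3(BJ)/def2-TZVP. The blind forecast of 40.0 kcal/mol for the barrier in free energy (harmonic, 1 M) above the separated molecules at B3LYP-D3(BJ)/def2-TZVP//B3LYP-D3(BJ)/def2-SVP in the gas phase came out 9.9 kcal/mol too high.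

On to the saddle point, and to the carbon that receives H1. The optimised structure has an H1-C8 distance of 1.34 Å at the transition state. The forecast of 1.45 Å for H1-C8 came out 0.11 Å too long. On the other carbon the structure shows an H1-C1 distance of 1.11 Å at the reactant end of the path and then an H1-C1 distance of 1.34 Å at the transition state. Over at the hydroxyl group the comparison runs from an O6-H6 distance of 0.97 Å at the reactant end of the path to an O6-H6 distance of 1.20 Å at the transition state. The forecast of 1.15 Å for O6-H6 came out 0.05 Å too short, which counts as a hit. H6 meets O7 with an H6-O7 distance of 1.19 Å.

Bond orders and charges come next. By bond order is meant the Wiberg bond order in the IAO basis, by charge the IAO charge, at B3LYP-D3(BJ)/def2-SVP. Partner A has given up 0.19 e of charge at the transition state, and partner B has taken up 0.19 e of charge at the transition state. The bond order of H1-C8 at the transition state, 0.44, and that of H6-O7, 0.44, are about the same. The bond order of H1-C1 at the transition state, 0.47, and that of O6-H6, 0.44, are about the same. The two carbon-oxygen bonds stand at C1-O6 with a bond order of 1.29 at the transition state and C8-O7 with a bond order of 1.29. Along the path H1-C1 and O6-H6 change together, and along the path H6-O7 and H1-C8 change together. The path has a single stage.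

Where on the path does the saddle point sit? The four forming and breaking bonds have made 49% of their change in bond order on average at the transition state. At the transition state, H1-C8, H6-O7, H1-C1 and O6-H6 are about equally far along. The blind forecast that the transition state would be central holds: the transition state is central.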